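The forecaster reasoned from the outset that a three-atom unit of carbon and two nitrogens would add across a carbon-carbon double bond. As drawn, the reaction is `CC[C:6](C(=O)OC)=[N+:7]=[N-:4].N#C[C:3](C#N)=[CH2:5]>>CC[C@:6]1(C(=O)OC)[N:7]=[N:4][CH2:5][C:3]1(C#N)C#N`. The structures themselves fix the bookkeeping: partner A is `CC[C:6](=[N+:7]=[N-:4])C(=O)OC`, which bears N4, C6 and N7, and partner B is `[CH2:5]=[C:3](C#N)C#N`, which bears C3 and C5. C6 carries an ethyl group and a methyl ester group, and it is joined to N7, which in turn is joined to the terminal N4. C3 carries two cyano groups, and C5 is a methylene end. C6-C3 forms and N4-C5 forms, so a ring of five atoms closes, made of C6, N7, N4, C5 and C3. In the product C3-C5 is drawn as a single bond, C6-N7 is drawn as a single bond, and the two nitrogens are joined by a double bond.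

The forecaster argued that the two cyano groups would polarise the alkene and make C5 its electrophilic end. It reasoned that C3 should be the poorer site of attack, and that the substituents on C6 and on C3 would get in each other's way. The contact of N4 with C5 was therefore expected to be the closer of the two at the transition state, and the contact of C6 with C3 was expected to stay distinctly longer. For the barrier, the forecaster thought that the pairing of this alkene with this diazo ester should make the addition easy in itself. It reasoned that the given orientation of the two molecules would add to the cost again. The forecaster assumed that making two sigma bonds out of a pi bond and a dipole should release much energy. From that it inferred that the transition state should come early, with both new contacts still remote from their ring values.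

The optimised saddle point is the one with the ester carbonyl group s-trans to the C6-N7 double bond, its reacting atoms form a ring of five atoms, and it has a single imaginary frequency of 412i cm-1. Within that mode, N4-C5 makes up 76% of the stretching of the two forming bonds in the imaginary mode. The geometry comes next, beginning with the carbon-carbon contact, for which the structure has C6-C3 measuring 2.49 Å at the transition state. On this distance, the forecast of 2.55 Å for C6-C3 came out 0.06 Å too long, which counts as a hit. The ring closes with C6-C3 measuring 1.60 Å at the product end of the path. The contact of nitrogen with the methylene carbon is found as N4-C5 measuring 1.85 Å at the transition state. The forecast of 2.15 Å for N4-C5 came out 0.30 Å too long. Its final value is N4-C5 measuring 1.47 Å at the product end of the path.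

Lengths say where the atoms stand; bond orders say how much bonding there is. A convention is needed here: bond orders are Wiberg bond orders in the IAO basis and charges are IAO charges, at B3LYP-D3(BJ)/def2-SVP. For the two new bonds, the bond order of C6-C3 at the transition state, 0.23, is smaller than that of N4-C5, 0.56. The bonds inside the two molecules respond as well, with a C3-C5 bond order of 1.30 at the transition state and a C6-N7 bond order of 1.32. Charge passes between the molecules too: partner A has given up 0.24 e of charge at the transition state. The frontier orbitals go with this direction of flow, because the gap from the HOMO of partner A to the LUMO of partner B at B3LYP-D3(BJ)/def2-SVP, 3.4 eV, is smaller than the gap from the HOMO of partner B to the LUMO of partner A at B3LYP-D3(BJ)/def2-SVP, 6.9 eV. Set against the product values, C6-C3 has covered 25% of the way to its product bond order at the transition state, and N4-C5 has covered 54% of the way to its product bond order. On average the two forming bonds stand at 40% of their change in bond order. As to the place of the saddle point on the path, the blind forecast that the transition state would be early holds: this is an early transition state.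

The energies remain. Their convention: energies are given in enthalpy at ωB97M-V/def2-TZVP//B3LYP-D3(BJ)/def2-SVP in the gas phase, unless something else is named, and a barrier is counted from the separated molecules. The cost of reaching the saddle-point geometry can be split between the molecules, and the 20.6 kcal/mol of electronic energy to distort partner A, the 11.9 kcal/mol of electronic energy to distort partner B and the electronic interaction energy of -27.0 kcal/mol between them add up to the barrier of 5.5 kcal/mol in electronic energy above the separated molecules at B3LYP-D3(BJ)/def2-SVP in the gas phase. Ring closure ends at a reaction energy of -24.7 kcal/mol in enthalpy between the separate, relaxed molecules of the two sides at ωB97M-V/def2-TZVP//B3LYP-D3(BJ)/def2-SVP in the gas phase. The climb to the saddle point is a barrier in enthalpy above the separated molecules at ωB97M-V/def2-TZVP//B3LYP-D3(BJ)/def2-SVP in the gas phase that comes to 10.6 kcal/mol. Against that value, the blind forecast of 15.0 kcal/mol for the barrier in enthalpy above the separated molecules at ωB97M-V/def2-TZVP//B3LYP-D3(BJ)/def2-SVP in the gas phase came out 4.4 kcal/mol too high.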